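`CC(C)[C:9]1=[CH:7][CH2:3][N:2]=[N:1][C@H:4]1C>>CC(C)/[C:9]([CH:7]=[CH2:3])=[CH:4]/C.[N:2]#[N:1]`

`CC(C)O[C:9]1=[CH:7][CH2:3][N:2]=[N:1][C@@H:4]1C>>CC(C)O/[C:9]([CH:7]=[CH2:3])=[CH:4]/C.[N:2]#[N:1]`

Each of the two reactions drawn here, read from left to right, is a retro-Diels-Alder loss of dinitrogen from a 3,6-dihydropyridazine to a diene.

The single change between the two structures is the group on C9: the isopropyl member carries an isopropyl group there, joined through carbon, and the isopropoxy member carries an isopropoxy group, joined through its oxygen. Each reactant is a six-membered ring of C9, C7, C3, N2, N1 and C4, with a double bond between N1 and N2 and another between C7 and C9. C3 is a methylene carbon, and C4 bears a methyl group and one hydrogen. In both members two bonds break, C3-N2 and C4-N1, and no new pair of atoms becomes bonded. The other drawn bonds of the ring change as well: C7-C9 drops to a single bond, C3-C7 and C9-C4 each rise to a double bond, and N1-N2 rises to a triple bond. The varied group stands on an atom outside both breaking bonds: C9 is bonded directly to C4, one of the two carbons that loses its bond to nitrogen, while C3 lies further off. The products are dinitrogen and an open-chain diene, in which C3 is the methylene end, C7 and C9 are the inner carbons, and C4 carries the methyl group.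

For either member a barrier is the height above the reactant at its lowest located minimum; at 1.0 kcal/mol or less a gap counts as too close to call; every barrier below is computed at B3LYP-D3(BJ)/def2-SVP in the gas phase; no structure is optimised anew for the other kind of energy: geometries and harmonic frequencies are those of B3LYP-D3(BJ)/def2-SVP; for the free energies every molecule counts as an ideal gas at 1 atm and 298.15 K. The barriers in electronic energy are 13.1 kcal/mol for the isopropyl member and 14.8 kcal/mol for the isopropoxy member; the gap is 1.7 kcal/mol, and the lower barrier is the isopropyl member's. In free energy the calculation gives 10.6 kcal/mol for the isopropyl member and 12.5 kcal/mol for the isopropoxy member: the isopropyl member has the lower one, by 1.9 kcal/mol. The isopropyl member's barrier moves by -2.5 kcal/mol from electronic energy to free energy, the isopropoxy member's by -2.3 kcal/mol; with its sign, as the isopropoxy member's barrier less the isopropyl member's, the gap reads +1.7 kcal/mol and then +1.9 kcal/mol: a move of 0.2 kcal/mol. Taking the counted pairs of the class together, 315 pairs of 253 reactions, the same change of the kind of energy moves a barrier by 1.8 kcal/mol in the median and a pair's gap by 0.4 kcal/mol, sizes without sign; eight of ten gaps move by 0.7 kcal/mol or less; of the 144 pairs whose gap is called in electronic energy, the order is kept in free energy by 120, turned round by none and too close to call for 24; this pair is among those counted. With a further pair of the class in view, carry the gap over from electronic energy to free energy unchanged and allow 0.7 kcal/mol, which covers eight cases of ten; the barriers themselves move at least twice as far: 1.8 kcal/mol in the median against 0.4 kcal/mol; how true the harmonic treatment is lies outside these numbers. With 0.2 kcal/mol, the move of this pair's gap lies within the 0.7 kcal/mol that eight of ten keep; the pair's order holds: the isopropyl member has the lower barrier in electronic energy and in free energy.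

How often such an estimate holds was counted on some computed cases of the class; for further cases it may hold less often.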